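Two methyl groups, a difluoroacetyl group and a trifluoromethyl group sit on or next to the reacting atoms of `C/[N:1]=[N+:8](\C)[N-:5]C(=O)C(F)F.FC(F)(F)[C:3]#[CH:2]>>C[N:1]1[N:8](C)[N:5](C(=O)C(F)F)[CH:2]=[C:3]1C(F)(F)F`. As drawn, from left to right, this step is a 1,3-dipolar cycloaddition of an azimine to an alkyne. The azimine `C/[N:1]=[N+:8](\C)[N-:5]C(=O)C(F)F` is an open chain of three nitrogen atoms, N1, N8 and N5. N1 stands at one end of the chain, carries a methyl group and is joined to N8 by a double bond. N8, the middle atom, carries the second methyl group and the formal positive charge. N5, at the other end, carries the formal negative charge and is bonded to the carbonyl carbon of the difluoroacetyl group, whose neighbouring carbon holds two fluorine atoms and one hydrogen. The alkyne `[CH:2]#[C:3]C(F)(F)F` has a triple bond between C2 and C3; C2 bears one hydrogen, and C3 bears the trifluoromethyl group. The two ends of the nitrogen chain bond to the two alkyne carbons: the methyl-bearing end N1 to C3, the carbon with the trifluoromethyl group, and the acylated end N5 to C2, the carbon with the hydrogen. Two bonds form, N1-C3 and N5-C2. N1-N8 drops to a single bond, and C3-C2 drops to a double bond. N8-N5 is drawn as a single bond on both sides. The drawn product carries formal charges on none of its atoms. New in `C[N:1]1[C:3](C(F)(F)F)=[CH:2][N:5](C(=O)C(F)F)[N:8]1C` is a five-membered ring of N1, N8, N5, C2 and C3, in which N1 and N8 bear the methyl groups, N5 the difluoroacetyl group, C2 the hydrogen and C3 the trifluoromethyl group. Barriers from the complex of the two partners, in electronic energy, in the gas phase, on geometries optimised at B3LYP-D3(BJ)/def2-SVP. The two molecules first bind to a complex that lies 11.7 kcal/mol below them at B3LYP-D3(BJ)/def2-SVP; from the separated molecules the saddle point stands at 0.7 kcal/mol: the barriers here count from the complex, where the climb starts. The depth of the complex is no sharp number here: in a double-zeta basis close partners borrow each other's basis functions, and that lowers both the complex and the transition state by a few kcal/mol against the separated molecules. This step's barrier reads 12.4 kcal/mol at B3LYP-D3(BJ)/def2-SVP and 14.3 kcal/mol at B3LYP-D3(BJ)/def2-TZVP, a move by +1.9 kcal/mol. The 304 steps of its class computed alike show +2.2 kcal/mol in the median for that change, eight of ten between +1.6 kcal/mol and +2.8 kcal/mol: this step lies inside that span. Add the class's median to a barrier at B3LYP-D3(BJ)/def2-SVP: in eight of ten or more of these steps the sum lay within 0.6 kcal/mol of the barrier at B3LYP-D3(BJ)/def2-TZVP; on a next step of the class allow for as much. For this step too the sum came within the allowance: 14.6 kcal/mol, 0.3 kcal/mol from its barrier at B3LYP-D3(BJ)/def2-TZVP; without the median added the miss is 1.9 kcal/mol; this step is one of the 304 steps counted.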